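Student: Which bonds have to be made and broken in `COC[N+:10](=[CH2:3])[CH-:1][CH:5]=[C:7](C)[CH3:6]>>COC[N:10]([CH3:3])/[CH:1]=[CH:5]\[C:7](C)=[CH2:6]`, and what is the molecule on each side?

Tutor: H6-C3 has to form and H6-C6 has to break. As drawn, from left to right, this step is a [1,6] shift of hydrogen from a methyl group, cis to the dipole on the far carbon of the vinyl group, to the methylene end of a vinyl azomethine ylide, giving an N-methyl-1-aminodiene. The left side is a neutral species that carries two formal charges: N10 bears the plus charge and C1 the minus charge. C3, the methylene end of the ylide, is double-bonded to N10 and holds two hydrogens of its own. C1 holds one hydrogen and stands between N10 and the vinyl group, in which C5 is double-bonded to C7. C7 carries two methyl groups: C6, which holds H6 and two further hydrogens, and an unlabelled one. N10 also bears a methoxymethyl group. On the right side stands an uncharged aminodiene. C3 has become a methyl group on N10, with the former H6 as its third hydrogen, and N10-C3 drops to a single bond. C6 keeps two hydrogens and is now a methylene end, and C6-C7 rises to a double bond. C7-C5 drops to a single bond. C5-C1 rises to a double bond, and across it N10 and C7 stand cis. The diene runs from C1 to C6, with N10 on its C1 end.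

Energies, geometries and harmonic frequencies alike come from B3LYP-D3(BJ)/def2-SVP, gas phase; the two reaction energies told here are taken between the reactant and the product, each at its lowest located minimum, as the product side's energy less the reactant side's; in this class one molecule becomes another. This step has an electronic reaction energy of -21.4 kcal/mol; with zero-point energy it stands at -20.3 kcal/mol: a correction of +1.1 kcal/mol. Zero-point energy is what vibrations hold even at absolute zero, and the correction is its change from the reactant side to the product side; as many molecules leave as entered, and what changes is how stiff the vibrations are. Over 17,607 computed steps of every class in which one molecule becomes another (up to 26 non-hydrogen atoms), 0.0 kcal/mol is the median correction, and from -0.9 kcal/mol to +1.9 kcal/mol lie four in five; without a class to go by, the rule by the count of molecules gives the estimate: the electronic reaction energy itself, with a margin of 1.9 kcal/mol. Narrowed to this class (127 counted steps) the median correction is +1.0 kcal/mol and four in five fall between +0.6 kcal/mol and +1.6 kcal/mol; this step lies inside that range. On a further step of the class the estimate of the reaction energy with zero-point energy is its electronic reaction energy plus 1.0 kcal/mol, with a margin of 0.6 kcal/mol, that range's farthest reach from its median, which covers at least four in five of the counted steps; the two margins come from how far the corrections scatter; the error of the level itself is in neither; this class's margin exceeds half of its median correction (0.6 kcal/mol against 1.0 kcal/mol): four in five counted steps are corrected the same way, by anything from +0.6 kcal/mol to +1.6 kcal/mol, so the class's rule gives the sign rather than the amount. This step by the count of molecules: -21.4 kcal/mol unchanged, against -20.3 kcal/mol from the calculation, a gap of 1.1 kcal/mol, inside the count's margin of 1.9 kcal/mol. With the class's median instead, -21.4 kcal/mol plus 1.0 kcal/mol makes -20.4 kcal/mol, 0.1 kcal/mol away from the computed -20.3 kcal/mol, inside the class's margin of 0.6 kcal/mol; of the two the class's rule lands nearer.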